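The drawn structures come first: `[N+](c1ccc(o1)/[CH:7]=[CH:5]/C(=O)c1cc2c(oc1=O)cccc2)([O-])=O.[cH:6]1[cH:4][cH:8][cH:2]o1>>[C@@H:2]12[C@@H:5]([C@H:7]([C@H:6](O2)[CH:4]=[CH:8]1)c1oc(cc1)[N+](=O)[O-])C(=O)c1c(oc2c(c1)cccc2)=O`. In kind, the step is a Diels-Alder reaction. On the left, the substrate carries the double bond C5-C7. A carbonyl group stands on C5, and a furan ring bearing a nitro group stands on C7. The other reactant, the furan, is a five-membered ring. Its ring oxygen is bonded to C6 and C2. In the product, C7-C6 and C5-C2 are new bonds, and that same oxygen bridges C6 and C2. C5-C7 turns into a single bond, and C4-C8 rises to a double bond.

The forecaster had the drawings, the bonds that change, the method and the questions, and no number. The forecaster judged the furan a weak partner because the reaction would cost the ring its special stabilisation. It reasoned that the electron-rich furan should still react with so electron-poor a double bond. The forecaster expected the ketone to outpull the nitrofuryl group. That would make C7 the more electrophilic end, and C5 could carry the growing negative charge in an enolate-like way. The forecaster concluded that C6 should bond ahead of C2. It expected charge passing from the furan to widen the gap, with C7-C6 clearly shorter than C5-C2 at the transition state. On the barrier, the forecaster reasoned that two acceptors should make the partner's empty orbital easier to reach. It argued that contact between the large flat groups and the furan should help too. It also assumed that only part of the ring's stabilisation would be lost at the transition state, and it expected a fairly low barrier on these counts.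

The origin of the structures and energies is OrbMol v2 (a neural network potential). The potential was trained to match ωB97M-V with def2-TZVPD. A small network trained on similar steps at the potential's target DFT level corrected both geometries and energies. Throughout, gas-phase electronic energy is meant, measured from the separated molecules. For this step the computation gives a 16.5 kcal/mol barrier. The blind forecast of 13.0 kcal/mol for the barrier lay 3.5 kcal/mol too low. The step as a whole has a -11.9 kcal/mol reaction energy between the isolated, relaxed molecules of both sides. The barrier belongs to one starting conformer.

Now the bonds themselves. Here GFN2-xTB supplied both the charges and the Wiberg bond orders. The two new bonds show a C7-C6 bond order of 0.37 in the transition state and a C5-C2 bond order of 0.34. The double bond of the substrate shows a C5-C7 bond order of 1.36. Around the furan ring come a C6-C4 bond order of 1.28, a C4-C8 bond order of 1.57 and a C8-C2 bond order of 1.29.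

A chemist will want the distances next. The product has C7-C6 of length 1.57 Å at the end of the path and C5-C2 at 1.57 Å at the path's end. The optimised saddle-point structure has C7-C6 measuring 2.08 Å at the saddle point. The guess of 2.02 Å for C7-C6 turned out 0.06 Å too short. Its partner bond shows C5-C2 at 2.13 Å at the saddle. The forecast of 2.50 Å for C5-C2 was 0.37 Å too long.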